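Start with what sits on and next to the reacting atoms, and read it off the drawing: `CCC[S:2][O:6][CH2:5][C:3]#[C:8]C(F)(F)F>>CCC[S@@:2](=[O:6])[C:8](C(F)(F)F)=[C:3]=[CH2:5]`. As drawn, from left to right, this step is a [2,3]-sigmatropic rearrangement of a propargylic sulfenate to an allenyl sulfoxide. What do you see on the left? You see a chain of five reacting atoms: S2, O6, C5, C3 and C8. Sulfur S2 carries a propyl group and a single bond to O6. O6 is joined to the methylene carbon C5, and C5 is attached to the alkyne carbon C3. The other alkyne carbon, C8, bears the trifluoromethyl group. And on the right? You are looking at a sulfoxide and an allene in one molecule. C8, with its trifluoromethyl group, is the substituted end of the allene, C3 is its central carbon, and C5 is a methylene end. S2 holds three groups: the propyl group, O6 and C8. That sulfur is drawn with a defined configuration. Which bond is new? C8-S2 forms, between the two ends of the chain. Which bond is gone? C5-O6 breaks, which leaves O6 bonded to S2 alone. What of the bonds within the chain? C3-C5 rises to a double bond, and O6-S2 rises to a double bond. C8-C3 is triple on the left and double on the right.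

By reaction energy is meant the difference between the reactant and the product, each at its lowest located minimum; all energies are electronic energies in the gas phase; both levels are run on one set of geometries, from B3LYP-D3(BJ)/def2-SVP. For this step the calculation gives a reaction energy of 2.4 kcal/mol at B3LYP-D3(BJ)/def2-SVP and of -6.6 kcal/mol at ωB97M-V/def2-TZVP: a shift of -9.0 kcal/mol; the reaction energy's sign turns between the two levels. Within the class, over 89 counted steps, shifts run from -9.2 kcal/mol to -6.7 kcal/mol in eight cases of ten, with a median of -7.8 kcal/mol; this step, one of those counted, lies inside that span. With a further step of this class in hand, the reaction energy at ωB97M-V/def2-TZVP is estimated as the one at B3LYP-D3(BJ)/def2-SVP less 7.8 kcal/mol, give or take 1.4 kcal/mol, that span's farthest reach from its median; the margin tells how well the one level can stand in for the other in this class, not how accurate either is. For this step the rule yields 2.4 kcal/mol less 7.8 kcal/mol, that is -5.4 kcal/mol; the value computed at ωB97M-V/def2-TZVP is -6.6 kcal/mol, 1.2 kcal/mol away, inside the margin.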